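Look at the two rings on the board, `CC(C)(C)O[C@@H:1]1[CH:8]=[CH:9][CH2:6][S:7]1(=O)=O` and `CC(C)(C)[C@@H:1]1[CH:8]=[CH:9][CH2:6][S:7]1(=O)=O`. Each has five ring atoms: C1, C8, C9, C6 and S7, with two oxygens on S7 and a double bond between C8 and C9. What differs? Only the group on C1: tert-butoxy in one ring, joined through oxygen, and tert-butyl in the other, joined through carbon. C6 is a plain methylene in both.

What has to happen? C1-S7 and C6-S7 break and sulfur dioxide leaves. C1-C8 rises to a double bond, C9-C6 rises to a double bond, and C8-C9 drops to a single bond. So the changed group sits directly on an atom that loses a bond.

What would you guess from these drawings alone? The forecaster reasoned that an oxygen lone pair would loosen C1-S7 already in the reactant. It expected that oxygen to conjugate with the emerging double bond to C8 in the transition state. It thought the tert-butyl group would offer only weak donation. It judged that the effect of oxygen would outweigh whatever the tert-butyl member would gain as C1 moved away from S7. The forecaster concluded that the tert-butoxy member should have the lower barrier, and it guessed a size for the gap.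

Unless something else is named, an energy here is an electronic energy at ωB97M-V/def2-TZVP on geometries from B3LYP-D3(BJ)/def2-SVP in the gas phase, and a barrier is counted from the reactant at its lowest located minimum. Take the order of the two members: the blind forecast that the tert-butoxy member would have the lower barrier holds: the barrier in electronic energy above the reactant at its lowest located minimum at ωB97M-V/def2-TZVP//B3LYP-D3(BJ)/def2-SVP in the gas phase for the tert-butoxy member, 23.1 kcal/mol, is lower than that for the tert-butyl member, 31.0 kcal/mol. The blind forecast of 4.0 kcal/mol for the gap by which the tert-butoxy member would lie below the other, both barriers taken in electronic energy above the reactant at its lowest located minimum at ωB97M-V/def2-TZVP//B3LYP-D3(BJ)/def2-SVP in the gas phase, came out 3.9 kcal/mol too small. In the calculation, the barrier in electronic energy above the reactant at its lowest located minimum at ωB97M-V/def2-TZVP//B3LYP-D3(BJ)/def2-SVP in the gas phase of the tert-butoxy member lies 7.9 kcal/mol below that of the tert-butyl member.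

Now look inside each transition state. Bond orders are Wiberg bond orders in the IAO basis and charges are IAO charges, at B3LYP-D3(BJ)/def2-SVP. Start with the two bonds to S7. Which of the two is further along? C1-S7 is further along than C6-S7 at the transition state of the tert-butoxy member, while at the transition state of the tert-butyl member, C1-S7 and C6-S7 are about equally far along. How evenly do they change? The synchronicity at the transition state of the tert-butyl member, 0.96, is larger than that at the transition state of the tert-butoxy member, 0.71. And how far have they come? The mean share of their change in bond order that the two breaking bonds have made at the transition state of the tert-butoxy member, 48%, is smaller than that at the transition state of the tert-butyl member, 56%. Where on the path does each saddle point stand? The transition state is central in both members. And where does the step end? The reaction energy in electronic energy between the separate, relaxed molecules of the two sides at ωB97M-V/def2-TZVP//B3LYP-D3(BJ)/def2-SVP in the gas phase for the tert-butyl member, 16.0 kcal/mol, is higher than that for the tert-butoxy member, 12.0 kcal/mol.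

Now turn to the atoms that lose their bonds. At C1, the carbon with the changed group, the charge on C1 at the transition state of the tert-butoxy member, 0.07 e, is more positive than that at the transition state of the tert-butyl member, -0.14 e. At the sulfur atom, the charge on S7 at the transition state of the tert-butyl member, 1.50 e, and that at the transition state of the tert-butoxy member, 1.50 e, are about the same. At the methylene end of the ring, the charge on C6 at the transition state of the tert-butoxy member, -0.39 e, is more negative than that at the transition state of the tert-butyl member, -0.33 e.

Does the charge on C6 at the transition state go along with the barrier here?

In this pair the lower barrier in electronic energy above the reactant at its lowest located minimum at ωB97M-V/def2-TZVP//B3LYP-D3(BJ)/def2-SVP in the gas phase goes with the more negative charge on C6 at the transition state.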